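Bonds to make and break in `c1coc([C:10]#[N+:3][N-:4][C:8]2=[C:2]([CH3:5])CCC2)c1>>c1coc(/[CH:10]=[N:3]/[N:4]=[C:8]2/CCC[C:2]2=[CH2:5])c1`: H5-C10 forms, H5-C5 breaks. One hydrogen travels from C5 to C10. I read the left side. C5 is a methyl carbon on C2. C2 is double-bonded to C8, inside a five-membered carbon ring. C8 carries N4, N4 carries N3, and N3 is triple-bonded to C10, which bears the furan ring. N4 has the formal negative charge and N3 the formal positive one. Now the right side. C5-C2 rises to a double bond. C2-C8 drops to a single bond. C8-N4 rises to a double bond. N3-C10 is drawn double there, where it was triple on the left. Neither nitrogen has a formal charge on the right. The step drawn here, read from left to right, is a [1,6] shift of hydrogen from a methyl group, cis to the dipole on the far carbon of the vinyl group, to the nitrile carbon of an N-vinyl nitrile imine, giving an azine. This shift is one of two rival steps of this nitrile imine, and this calculation does not show it to beat the other, ring closure to a 4H-pyrazole.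

I have one saddle point for this shift. It and the minima on both sides were optimised at B3LYP-D3(BJ)/def2-SVP. Each other level is a single point on those geometries. Three things are open. How high is this saddle point? How far does that number differ from level to level? What does each level give for the whole step? The level is B3LYP-D3(BJ)/def2-SVP in the gas phase, the energies are given in electronic energy and a barrier is counted from the reactant at its lowest located minimum, unless something else is named.

I settle the shifts before I write down any barrier. Each one starts again from the geometry's own level. Going from B3LYP-D3(BJ)/def2-SVP to M06-2X/6-31G(d)//B3LYP-D3(BJ)/def2-SVP, in electronic energy in the gas phase, raises the barrier, counted from the reactant at its lowest located minimum, by 2.0 kcal/mol. I go on to the next level. Going from B3LYP-D3(BJ)/def2-SVP to PBE0-D3(BJ)/def2-SVP//B3LYP-D3(BJ)/def2-SVP, in electronic energy in the gas phase, moves the barrier, counted from the reactant at its lowest located minimum, by 0.7 kcal/mol: the two values count as about the same. I keep that name and change the basis set. Going from B3LYP-D3(BJ)/def2-SVP to PBE0-D3(BJ)/def2-TZVP//B3LYP-D3(BJ)/def2-SVP, in electronic energy in the gas phase, moves the barrier, counted from the reactant at its lowest located minimum, by 0.3 kcal/mol: the two values count as about the same. One level remains. Going from B3LYP-D3(BJ)/def2-SVP to ωB97X-D/6-311+G(d,p)//B3LYP-D3(BJ)/def2-SVP, in electronic energy in the gas phase, moves the barrier, counted from the reactant at its lowest located minimum, by 0.8 kcal/mol: the two values count as about the same.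

With the shifts settled, I write the barriers down in the same order. The barrier in electronic energy above the reactant at its lowest located minimum in the gas phase, always with the saddle point and the minima on both sides as optimised at B3LYP-D3(BJ)/def2-SVP, comes to 26.3 kcal/mol at B3LYP-D3(BJ)/def2-SVP, 28.3 kcal/mol at M06-2X/6-31G(d), 25.6 kcal/mol at PBE0-D3(BJ)/def2-SVP, 26.0 kcal/mol at PBE0-D3(BJ)/def2-TZVP and 27.1 kcal/mol at ωB97X-D/6-311+G(d,p).

Now the whole step, from reactant to product. I keep the same order of levels. I begin with a reaction energy that comes to -19.9 kcal/mol in electronic energy between the reactant and the product, each at its lowest located minimum at B3LYP-D3(BJ)/def2-SVP in the gas phase. Next comes a reaction energy that comes to -24.1 kcal/mol in electronic energy between the reactant and the product, each at its lowest located minimum at M06-2X/6-31G(d)//B3LYP-D3(BJ)/def2-SVP in the gas phase. Then I note a reaction energy that comes to -18.8 kcal/mol in electronic energy between the reactant and the product, each at its lowest located minimum at PBE0-D3(BJ)/def2-SVP//B3LYP-D3(BJ)/def2-SVP in the gas phase. After that I write a reaction energy that comes to -20.0 kcal/mol in electronic energy between the reactant and the product, each at its lowest located minimum at PBE0-D3(BJ)/def2-TZVP//B3LYP-D3(BJ)/def2-SVP in the gas phase. My list closes with a reaction energy that comes to -25.1 kcal/mol in electronic energy between the reactant and the product, each at its lowest located minimum at ωB97X-D/6-311+G(d,p)//B3LYP-D3(BJ)/def2-SVP in the gas phase.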